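In `C/[CH:6]=[C:3](C)\[CH:1]=[CH:7]/N>>C[CH:6]1[CH:7](N)[CH:1]=[C:3]1C`, an amino group sits on C7 and a methyl group on C6, at the two ends of the reacting chain, and a second methyl group sits on C3, next to C6. A class here gathers steps in which the same bonds change; in this step a carbon-carbon bond forms, a carbon-carbon single bond becomes a double bond and two carbon-carbon double bonds become single bonds; its fellow members are steps that start from one molecule, from a public data set, recomputed here. Membership goes by the changing bonds and by which of them share an atom, not by what else the molecule bears; the largest member has 10 non-hydrogen atoms.

The case under discussion concerns a single open-chain molecule, a conjugated diene whose four reacting carbons run in the sequence C6, C3, C1, C7. As drawn, one double bond joins C6 to C3 and the other joins C1 to C7, with a single bond between C3 and C1. C6, C1 and C7 each carry one hydrogen, while C3 carries none. The two ends of the diene are the atoms that become joined: C7-C6 forms as a new carbon-carbon single bond. Within the former diene, C3-C6 drops to a single bond, C1-C7 drops to a single bond, and C3-C1 rises to a double bond. Reactant and product are isomers. The product is a cyclobutene in which C6 and C7 are now saturated ring carbons linked by the new bond, C6 bearing its methyl group and hydrogen, C7 its amino group and hydrogen.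

Gas phase, electronic energies, barriers from the minimum at the reactant end of the path; the geometries come from B3LYP-D3(BJ)/def2-SVP. The barrier of this step: 59.9 kcal/mol at M06-2X/def2-TZVP; 58.2 kcal/mol at ωB97M-V/def2-TZVP; the move, -1.7 kcal/mol. The 388 steps of its class computed alike show -1.5 kcal/mol in the median for that change, eight of ten between -1.9 kcal/mol and -1.1 kcal/mol: this step lies inside that span. What carries over to a next step computed alike is the barrier at M06-2X/def2-TZVP plus the class's median, with an allowance of 0.4 kcal/mol, as an estimate of the barrier at ωB97M-V/def2-TZVP: the sum lay that near in eight of ten or more of the steps counted. If nothing is added, this step's barrier at M06-2X/def2-TZVP is 1.7 kcal/mol off the one at ωB97M-V/def2-TZVP; with the median added the sum reads 58.4 kcal/mol and misses by 0.2 kcal/mol: within the allowance. The 388 steps counted include this step.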